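`Cl/[CH:1]=[CH:9]/[CH:3]=[CH2:4].CC[C:5](C=O)=[CH2:8]`

Chlorine sits on C1, one end of the diene `[CH2:4]=[CH:3]/[CH:9]=[CH:1]/Cl`, and C4 at the other end is a methylene end. In `[CH2:8]=[C:5](C=O)CC`, C5 carries an ethyl group and a formyl group beside its double bond to C8, which is a methylene end as well. The step as drawn is `Cl/[CH:1]=[CH:9]/[CH:3]=[CH2:4].CC[C:5](C=O)=[CH2:8]>>CC[C@:5]1(C=O)[C@H:1](Cl)[CH:9]=[CH:3][CH2:4][CH2:8]1`. As drawn, from left to right, this step is a Diels-Alder reaction. Two bonds form, C1-C5 and C4-C8, and they close a ring of six carbons in the product. C3-C9 rises to a double bond, while C9-C1, C4-C3 and C8-C5 each drop to a single bond. In the product C5 is bonded to four carbons, and its neighbour C1 keeps the chlorine.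

The forecaster reasoned that the aldehyde group would draw electron density out of the C8-C5 double bond. The forecaster judged that the polarity match with the chlorine-bearing diene would be modest. The forecaster argued that C5 would become quaternary and that its approach to the chlorine-bearing C1 should push the barrier up. For the overall energy the forecaster reasoned that turning two pi bonds into two sigma bonds should release energy. It expected the quaternary centre and the chlorine and ethyl groups to hold back some of that gain.

The saddle point discussed here is the exo one, with the formyl group s-cis to the C8-C5 double bond, and its reacting atoms form a ring of six. For the numbers that follow, the level is ωB97M-V/def2-TZVP//B3LYP-D3(BJ)/def2-SVP in the gas phase, the energies are given in electronic energy and a barrier is counted from the separated molecules, unless something else is named. The calculation assigns this saddle point a barrier of 18.7 kcal/mol at ωB97M-V/def2-TZVP//B3LYP-D3(BJ)/def2-SVP in the gas phase, in electronic energy, above the separated molecules. The blind forecast of 23.0 kcal/mol for the barrier in electronic energy above the separated molecules at ωB97M-V/def2-TZVP//B3LYP-D3(BJ)/def2-SVP in the gas phase was 4.3 kcal/mol too high.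

The kind of energy comes next. Zero-point energy enters first and brings a barrier of 20.5 kcal/mol at ωB97M-V/def2-TZVP//B3LYP-D3(BJ)/def2-SVP in the gas phase, in electronic energy with zero-point energy, above the separated molecules. The next entry is a barrier of 19.8 kcal/mol at ωB97M-V/def2-TZVP//B3LYP-D3(BJ)/def2-SVP in the gas phase, in enthalpy, above the separated molecules. The step to free energy brings a barrier of 33.7 kcal/mol at ωB97M-V/def2-TZVP//B3LYP-D3(BJ)/def2-SVP in the gas phase, in free energy (harmonic, 1 atm), above the separated molecules. The treatment of low modes after Grimme gives each vibration an entropy between that of a harmonic oscillator and that of a free rotor, closer to the rotor the softer the vibration, while zero-point energy and enthalpy stay harmonic. This treatment yields a barrier of 34.2 kcal/mol at ωB97M-V/def2-TZVP//B3LYP-D3(BJ)/def2-SVP in the gas phase, in free energy (low modes after Grimme, 1 atm), above the separated molecules. The change of standard state yields a barrier of 31.8 kcal/mol at ωB97M-V/def2-TZVP//B3LYP-D3(BJ)/def2-SVP in the gas phase, in free energy (harmonic, 1 M), above the separated molecules, and with low modes treated the same way the figure is a barrier of 32.4 kcal/mol at ωB97M-V/def2-TZVP//B3LYP-D3(BJ)/def2-SVP in the gas phase, in free energy (low modes after Grimme, 1 M), above the separated molecules.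

The starting point of the count can be moved as well, to the complex that the two partners form. The step then shows a barrier of 18.4 kcal/mol at ωB97M-V/def2-TZVP//B3LYP-D3(BJ)/def2-SVP in the gas phase, in electronic energy, above the complex of the two partners. The free-energy counterpart is a barrier of 22.4 kcal/mol at ωB97M-V/def2-TZVP//B3LYP-D3(BJ)/def2-SVP in the gas phase, in free energy (harmonic, 1 atm), above the complex of the two partners. Counted from the complex of the two partners the barrier in electronic energy at B3LYP-D3(BJ)/def2-SVP in the gas phase is 1.9 kcal/mol higher than counted from the separated molecules. Keep basis-set superposition in mind: with a double-zeta basis, partners that sit close use each other's basis functions, so the complex and the saddle point both come out a few kcal/mol too low relative to the separated molecules.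

The path closes with a reaction energy of -36.4 kcal/mol at ωB97M-V/def2-TZVP//B3LYP-D3(BJ)/def2-SVP in the gas phase, in electronic energy, between the minima at the two ends of the path. The geometry method gives a reaction energy of -32.5 kcal/mol at B3LYP-D3(BJ)/def2-SVP in the gas phase, in electronic energy, between the minima at the two ends of the path. The step also has a reaction energy of -43.2 kcal/mol at ωB97M-V/def2-TZVP//B3LYP-D3(BJ)/def2-SVP in the gas phase, in electronic energy, between the separate, relaxed molecules of the two sides. The blind forecast of -30.0 kcal/mol for the reaction energy in electronic energy between the separate, relaxed molecules of the two sides at ωB97M-V/def2-TZVP//B3LYP-D3(BJ)/def2-SVP in the gas phase was 13.2 kcal/mol too high.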